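On seeing `C[C:6]1(C)[CH2:7][C:8](O)(O)[NH:5]1`, the forecaster thought of a four-membered ring that would split into two doubly bonded fragments in the same step. The drawn structures show what has to happen. The ring holds N5, C6, C7 and C8; C6 carries two methyl groups and C8 carries two hydroxyl groups. C6-C7 breaks and C8-N5 breaks, and the products are `C=C(O)O` and `CC(C)=N`.

The forecaster reasoned that such a splitting of a saturated ring into two pi systems would be disfavoured by orbital symmetry. It reasoned that the barrier should therefore be high, and that the opening of the ring and the growing pi bonds would keep it below the cost of a plain homolysis. The forecaster argued that a stretch of C8-N5 would place positive charge on C8, where the lone pairs of the two hydroxyl groups should steady it, and that nitrogen could carry the negative charge. The forecaster judged that a stretch of C6-C7 would leave negative charge on the methylene carbon C7, where it expected no such help. The forecaster concluded that C8-N5 should be the longer of the two breaking bonds at the saddle point. Both bonds were expected to be stretched past their normal lengths yet short of separation, so the forecaster pictured a transition state midway along the path.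

Now the calculation, beginning with geometry. The reacting atoms form a ring of four atoms at the transition state, which has a single imaginary frequency of 1107i cm-1. The optimised ring starts with C6-C7 measuring 1.56 Å at the reactant end of the path and C8-N5 measuring 1.46 Å. At the saddle point the carbon-carbon distance appears as C6-C7 measuring 1.96 Å at the transition state. The forecast of 2.02 Å for C6-C7 was 0.06 Å too long, which counts as a hit. The other breaking bond is found as C8-N5 measuring 2.23 Å. On this distance, the forecast of 2.20 Å for C8-N5 was 0.03 Å too short, which counts as a hit.

Lengths do not say how much bonding remains, and for that bond orders are needed; the charges are IAO charges and the bond orders are of Wiberg's kind, in the IAO basis, at B3LYP-D3(BJ)/def2-SVP. Within that scheme, the bond order of C6-C7 at the transition state, 0.49, is larger than that of C8-N5, 0.20. The other two bonds of the ring show a bond order of 1.12 for C8-C7 at the transition state and a bond order of 1.29 for C6-N5. Counted as progress, C6-C7 has covered 50% of the way to its product bond order, and C8-N5 has covered 80% of the way to its product bond order. As a mean, the two breaking bonds have made 65% of their change in bond order on average. Regarding the place of the saddle point on the path, the blind forecast that the transition state would be central does not hold: this is a late transition state.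

There remains the energy, and a convention is due: what follows is electronic energy at M06-2X/def2-TZVP on geometries from B3LYP-D3(BJ)/def2-SVP in the gas phase wherever nothing else is named, with each barrier counted from the minimum at the reactant end of the path. The two ends of the path are separated by an 8.1 kcal/mol reaction energy in electronic energy between the minima at the two ends of the path at M06-2X/def2-TZVP//B3LYP-D3(BJ)/def2-SVP in the gas phase. Two further levels can be set beside the reference one: the geometry level yields a 65.3 kcal/mol barrier in electronic energy above the minimum at the reactant end of the path at B3LYP-D3(BJ)/def2-SVP in the gas phase. A second single-point treatment has a 68.5 kcal/mol barrier in electronic energy above the minimum at the reactant end of the path at ωB97M-V/def2-TZVP//B3LYP-D3(BJ)/def2-SVP in the gas phase. The climb at the reference level comes out as a 68.3 kcal/mol barrier in electronic energy above the minimum at the reactant end of the path at M06-2X/def2-TZVP//B3LYP-D3(BJ)/def2-SVP in the gas phase. The blind forecast of 50.0 kcal/mol for the barrier in electronic energy above the minimum at the reactant end of the path at M06-2X/def2-TZVP//B3LYP-D3(BJ)/def2-SVP in the gas phase was 18.3 kcal/mol too low.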